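`C[C:5](=[CH2:2])/[CH:4]=[CH:8]/Cl.O=C(C(F)(F)F)[CH:1]=[CH2:7]`

Student: If a paper quotes a barrier for this cycloaddition, how does that number depend on the level at which it was obtained?

Tutor: Begin with the bonds. C2-C1 forms and C8-C7 forms; these are the two new bonds between the molecules. Within the diene, C2-C5 drops to a single bond and C4-C8 drops to a single bond, while C5-C4 rises to a double bond. In the other molecule, C1-C7 drops to a single bond. The diene is `[CH2:2]=[C:5](C)/[CH:4]=[CH:8]/Cl`, with a methyl group on C5 and chlorine on C8. Its partner is `[CH2:7]=[CH:1]C(=O)C(F)(F)F`, where C1 bears the trifluoroacetyl group and C7 is the free methylene end. The product `C[C:5]1=[CH:4][C@@H:8](Cl)[CH2:7][C@H:1](C(=O)C(F)(F)F)[CH2:2]1` is a cyclohexene, with the chlorine and the trifluoroacetyl group on ring carbons separated by the methylene C7.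

At the saddle point the reacting atoms form a ring of six, the diene is s-cis, and the approach is exo. The saddle point and the minima on both sides were optimised at B3LYP-D3(BJ)/def2-SVP in the gas phase; every other level is a single point on those geometries.

Now the questions. How high is the barrier at the geometry's own level? What does each of the other levels give for it, and what for the reaction energy?

A word on conventions before any energy: energies are given in electronic energy at B3LYP-D3(BJ)/def2-SVP in the gas phase, unless something else is named, and a barrier is counted from the separated molecules. For the climb to the saddle point the calculation finds a barrier in electronic energy above the separated molecules at B3LYP-D3(BJ)/def2-SVP in the gas phase that comes to 8.3 kcal/mol. The ring closure comes with a reaction energy in electronic energy between the separate, relaxed molecules of the two sides at B3LYP-D3(BJ)/def2-SVP in the gas phase that comes to -49.0 kcal/mol.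

Keep the basis set and change the functional. The single points yield a barrier in electronic energy above the separated molecules at PBE0-D3(BJ)/def2-SVP//B3LYP-D3(BJ)/def2-SVP in the gas phase that comes to 6.6 kcal/mol. Against the geometry's own level, going from B3LYP-D3(BJ)/def2-SVP to PBE0-D3(BJ)/def2-SVP//B3LYP-D3(BJ)/def2-SVP, in electronic energy in the gas phase, lowers the barrier, counted from the separated molecules, by 1.8 kcal/mol. For the two sides of the reaction this level has a reaction energy in electronic energy between the separate, relaxed molecules of the two sides at PBE0-D3(BJ)/def2-SVP//B3LYP-D3(BJ)/def2-SVP in the gas phase that comes to -58.7 kcal/mol.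

Next, the same functional with the other basis set. Here we get a barrier in electronic energy above the separated molecules at PBE0-D3(BJ)/def2-TZVP//B3LYP-D3(BJ)/def2-SVP in the gas phase that comes to 9.8 kcal/mol. Set beside the starting value, going from B3LYP-D3(BJ)/def2-SVP to PBE0-D3(BJ)/def2-TZVP//B3LYP-D3(BJ)/def2-SVP, in electronic energy in the gas phase, raises the barrier, counted from the separated molecules, by 1.5 kcal/mol. The product side is reached with a reaction energy in electronic energy between the separate, relaxed molecules of the two sides at PBE0-D3(BJ)/def2-TZVP//B3LYP-D3(BJ)/def2-SVP in the gas phase that comes to -51.6 kcal/mol.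

One level remains. Its reaction energy is a reaction energy in electronic energy between the separate, relaxed molecules of the two sides at ωB97X-D/def2-SVP//B3LYP-D3(BJ)/def2-SVP in the gas phase that comes to -56.0 kcal/mol. For the saddle point it returns a barrier in electronic energy above the separated molecules at ωB97X-D/def2-SVP//B3LYP-D3(BJ)/def2-SVP in the gas phase that comes to 13.1 kcal/mol. As for the shift, going from B3LYP-D3(BJ)/def2-SVP to ωB97X-D/def2-SVP//B3LYP-D3(BJ)/def2-SVP, in electronic energy in the gas phase, raises the barrier, counted from the separated molecules, by 4.7 kcal/mol.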